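B: Which of the three drawn bonds moves ahead of the others on the way to the transition state?

A: Start from the step itself: `C[C:3](=O)[O:5][N-:8][C:1](=[O:2])[C:4]1(c2ccccc2Cl)CC1>>C[C:3](=O)[O-:5].Clc1ccccc1[C:4]1([N:8]=[C:1]=[O:2])CC1`.

B: What do we call it?

A: The step drawn here, read from left to right, is a Lossen rearrangement of an O-acyl hydroxamate anion to an isocyanate and a carboxylate ion.

B: Then read the drawing for me. What has to change?

A: N8 carries the formal negative charge and stands between the carbonyl carbon C1 and O5 of the acetyl-bearing oxygen end. N8-O5 breaks. C4 is a ring carbon, and it also bears the chlorophenyl group. C4-C1 breaks and C4-N8 forms, so C4 moves from C1 to N8 and takes its ring and its aryl group along. On the right-hand side, C1 is bonded only to N8 and O2, and C1-N8 rises to a double bond.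

B: Does C4 shift while N8-O5 is still intact, or only once it has gone? And is there an intermediate in between?

A: The path has a single stage. The optimised saddle point has a single imaginary frequency of 486i cm-1 and lengths of 2.01 Å for C4-N8 and 1.70 Å for C4-C1 and 2.16 Å for N8-O5 at the transition state. For comparison, the drawn anion starts with C4-C1 at 1.53 Å at the reactant end of the path and N8-O5 at 1.45 Å. For what comes next, charges are IAO charges and bond orders are Wiberg bond orders in the IAO basis, at B3LYP-D3(BJ)/ma-def2-SVP (with p functions on hydrogen).

B: How far has each bond come, then?

A: N8-O5 has made 73% of its change in bond order at the transition state, whereas C4-N8 has made 31% of its change in bond order and C4-C1 has made 38% of its change in bond order. Read as plain bond orders, the bond order of C4-C1 at the transition state, 0.58, is larger than that of N8-O5, 0.25. That gives the sequence: along the path C4-N8 lags behind N8-O5, and along the path C4-C1 lags behind N8-O5.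

B: Where does that put the saddle point between the two ends?

A: The three forming and breaking bonds have made 47% of their change in bond order on average at the transition state, and the transition state is central.

B: Which atom takes up the negative charge on the way there?

A: The leaving oxygen goes from O5 with a charge of -0.28 e at the reactant end of the path to O5 with a charge of -0.59 e at the transition state. Its neighbour goes from N8 with a charge of -0.40 e at the reactant end of the path to N8 with a charge of -0.30 e at the transition state.

B: Now the energies. How high is the pass, and where does the step end?

A: The setting, unless another is named: free energy (harmonic, 1 M), ωB97M-V/def2-TZVP//B3LYP-D3(BJ)/ma-def2-SVP (with p functions on hydrogen), a conductor-like polarizable continuum model of water, with a barrier measured from the minimum at the reactant end of the path; the geometries were optimised in that medium too. The climb comes out as a 28.2 kcal/mol barrier in free energy (harmonic, 1 M) above the minimum at the reactant end of the path at ωB97M-V/def2-TZVP//B3LYP-D3(BJ)/ma-def2-SVP (with p functions on hydrogen) in a conductor-like polarizable continuum model of water. The step closes with a reaction energy that comes to -31.9 kcal/mol in free energy (harmonic, 1 M) between the minima at the two ends of the path at ωB97M-V/def2-TZVP//B3LYP-D3(BJ)/ma-def2-SVP (with p functions on hydrogen) in a conductor-like polarizable continuum model of water.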